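In `COC(OC)[C:8]1([N+:6](=[O:4])[O-:1])CC[CH2:5]1>>COC(OC)[C:8]1=[CH:5]CC1.[N:6](=[O:4])[OH:1]`, the bonds to be made and broken are H5-O1, which forms, and H5-C5 and C8-N6, which both break. The step drawn here, read from left to right, is a five-centre loss of nitrous acid from a nitroalkane. The reactant `COC(OC)[C:8]1([N+:6](=[O:4])[O-:1])CC[CH2:5]1` is a cyclobutane, with a four-membered ring of carbon atoms. C8 is a quaternary ring carbon: it bears the nitro group through C8-N6 and, outside the ring, a dimethoxymethyl group, whose central carbon carries two methoxy groups and one hydrogen. C5 is a methylene carbon of the ring, directly bonded to C8, and H5 is one of its two hydrogens. Within the nitro group, N6 carries the formal positive charge, O4 is joined to N6 by a double bond, and O1, joined to N6 by a single bond, carries the formal negative charge. C5-C8 rises to a double bond in the cyclobutene `COC(OC)[C:8]1=[CH:5]CC1`, where C8 bears the dimethoxymethyl group as its one substituent outside the ring and C5 bears one hydrogen. The second product, `[O:4]=[N:6][OH:1]`, is a neutral molecule in which N6 is bonded to the two oxygens O4 and O1, and O1 bears the former H5. Barriers from the reactant at its lowest located minimum, in electronic energy, in the gas phase, on geometries optimised at B3LYP-D3(BJ)/def2-SVP. 51.1 kcal/mol at M06-2X/def2-TZVP, 49.9 kcal/mol at ωB97M-V/def2-TZVP: this step's barrier moves by -1.2 kcal/mol between the two. The moves of 94 steps computed alike in its class have the median -1.5 kcal/mol; eight of ten moves range from -1.8 kcal/mol to -1.0 kcal/mol: this step lies inside that span. For a next step computed alike, put the ωB97M-V/def2-TZVP barrier at the M06-2X/def2-TZVP barrier plus the class's median, allowance 0.5 kcal/mol: the sum lay that near in eight of ten or more of the steps counted. If nothing is added, this step's barrier at M06-2X/def2-TZVP is 1.2 kcal/mol off the one at ωB97M-V/def2-TZVP; after the median is added the sum, 49.6 kcal/mol, stands 0.3 kcal/mol away, within the allowance. This step does not belong to the 94 steps counted.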